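We have one bond to make and one to break in `C[S@:4]([CH2:7][C:9](c1cc(F)cc(F)c1)=[CH2:3])=[O:6]>>C[S:4][O:6][CH2:3][C:9](c1cc(F)cc(F)c1)=[CH2:7]`: C3-O6 forms and C7-S4 breaks. Let us read the drawing slowly. In the reactant, S4 carries a methyl group, the oxygen O6 and the methylene carbon C7. C7 is joined to C9, and C9 carries the difluorophenyl ring and the terminal methylene C3. In the product, O6 is bonded to both S4 and C3, and C7 has become the terminal methylene. Along the way C9-C7 rises to a double bond, while C3-C9 and S4-O6 each drop to a single bond. As drawn, from left to right, this step is a [2,3]-sigmatropic rearrangement of an allylic sulfoxide or selenoxide (the Mislow-Evans type). At the saddle point, the reacting atoms C3, C9, C7, S4 and O6 form a ring of five atoms.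

We locate that saddle point and the minima on both sides at B3LYP-D3(BJ)/def2-SVP, and every other level here is a single point on those geometries. So we have three questions for the board. How high is the barrier at the level of the optimisation? What do ωB97X-D/def2-SVP and ωB97X-D/6-311+G(d,p) give for this saddle point? And how far does each of these stand from the level of the optimisation?

What follows is electronic energy at B3LYP-D3(BJ)/def2-SVP in the gas phase, with each barrier counted from the reactant at its lowest located minimum, wherever nothing else is named. We start with a barrier that comes to 11.9 kcal/mol in electronic energy above the reactant at its lowest located minimum at B3LYP-D3(BJ)/def2-SVP in the gas phase. Next on the board goes a barrier that comes to 17.6 kcal/mol in electronic energy above the reactant at its lowest located minimum at ωB97X-D/def2-SVP//B3LYP-D3(BJ)/def2-SVP in the gas phase. Keeping that functional and turning to the other basis set, we write down a barrier that comes to 19.8 kcal/mol in electronic energy above the reactant at its lowest located minimum at ωB97X-D/6-311+G(d,p)//B3LYP-D3(BJ)/def2-SVP in the gas phase.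

Now the other end of the step, the product against the reactant. The calculation puts down a -10.8 kcal/mol reaction energy in electronic energy between the reactant and the product, each at its lowest located minimum at B3LYP-D3(BJ)/def2-SVP in the gas phase. Beneath it we write a -12.0 kcal/mol reaction energy in electronic energy between the reactant and the product, each at its lowest located minimum at ωB97X-D/def2-SVP//B3LYP-D3(BJ)/def2-SVP in the gas phase. The last entry in this column is a -7.1 kcal/mol reaction energy in electronic energy between the reactant and the product, each at its lowest located minimum at ωB97X-D/6-311+G(d,p)//B3LYP-D3(BJ)/def2-SVP in the gas phase.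

That leaves the third question, and we take the levels in the same order as the barriers. In electronic energy in the gas phase, the change from B3LYP-D3(BJ)/def2-SVP to ωB97X-D/def2-SVP//B3LYP-D3(BJ)/def2-SVP raises the barrier, counted from the reactant at its lowest located minimum, by 5.7 kcal/mol. For the remaining level, in electronic energy in the gas phase, the change from B3LYP-D3(BJ)/def2-SVP to ωB97X-D/6-311+G(d,p)//B3LYP-D3(BJ)/def2-SVP raises the barrier, counted from the reactant at its lowest located minimum, by 7.9 kcal/mol. Outside that comparison, for steps of this kind the more reliable ωB97M-V/def2-TZVP puts the reaction energy about 7 kcal/mol higher than ωB97X-D/6-311+G(d,p) does, which would make it about 0 kcal/mol for this step. ωB97M-V/def2-TZVP also gives this step a barrier of 24.4 kcal/mol. By experiment, the equilibrium between an allylic sulfoxide and its sulfenate usually lies on the side of the sulfoxide.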